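`C/[CH:4]=[CH:1]\[O:9][B:8](C)C.[CH2:6]=[O:5]>>C[C@@H:4]([CH:1]=[O:9])[CH2:6][O:5][B:8](C)C`

`CC/[C:1](=[CH:4]/C)[O:9][B:8](C)C.[CH2:6]=[O:5]>>CC[C:1]([C@@H:4](C)[CH2:6][O:5][B:8](C)C)=[O:9]`

One class holds both reactions shown: taken from left to right as drawn, either one is an aldol addition of a boron enolate to an aldehyde over a ring of six in which boron passes from the enolate's oxygen to the aldehyde's.

Formaldehyde, with C6 doubly bonded to O5, stands on the left-hand side of both the hydrogen member and the ethyl member, and its partner there is in each case a boron enolate: C4, which bears a methyl group, is doubly bonded to C1, and C1 is joined through O9 to B8, which carries two methyl groups. On the right-hand side of each reaction stands one open-chain molecule. In it C4 is bonded to C6, C6 is bonded through O5 to B8, and O9 sits on C1 as a carbonyl oxygen with no bond to boron. Two bonds are new on the right-hand side, C4-C6 and B8-O5, and O9-B8 is lost. C1-O9 rises to a double bond, while C4-C1 and O5-C6 each drop to a single bond. The changed group sits on C1: the hydrogen member has a hydrogen atom there, the ethyl member an ethyl group. C1 is itself an atom whose bonds change, and the group is attached to it on both sides. The right-hand side is an aldehyde in the hydrogen member and a ketone in the ethyl member.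

Both reaction energies are defined alike: the difference between the separate, relaxed molecules of the two sides, with the left-hand side subtracted; lower means more negative or less positive, and a lower member is named only where the two differ by more than 1.0 kcal/mol; gas phase and electronic energy are common to the four reaction energies; structures are not part of the comparison: reactants and products are those optimised at B3LYP-D3(BJ)/def2-SVP for both levels. For the reaction energy at B3LYP-D3(BJ)/def2-SVP the calculation returns -31.3 kcal/mol for the hydrogen member and -35.3 kcal/mol for the ethyl member; the ethyl member's reaction energy is the lower of the two, by 4.0 kcal/mol. The reaction energies at ωB97M-V/def2-TZVP are -30.3 kcal/mol (the hydrogen member) and -34.6 kcal/mol (the ethyl member), so that the ethyl member lies 4.3 kcal/mol lower. The ethyl member's reaction energy less the hydrogen member's equals the energy of an exchange on paper, in which the ethyl member's reaction runs forwards and the hydrogen member's backwards. As the level changes, the hydrogen member's reaction energy shifts by +1.0 kcal/mol, the ethyl member's by +0.7 kcal/mol; with its sign, the difference is -4.0 kcal/mol before and -4.3 kcal/mol after the change, 0.3 kcal/mol apart. For 43 counted pairs from 38 reactions of the class, signs aside, the median is 1.4 kcal/mol for a reaction energy's shift and 0.3 kcal/mol for a difference's change, and 0.8 kcal/mol bounds the change in eight pairs out of ten; ranking is possible at B3LYP-D3(BJ)/def2-SVP for 29 pairs: at ωB97M-V/def2-TZVP the ranking comes out the same in 27, opposite in none, too close to call in 2; this pair is one of the pairs counted for the class. If a further pair from the class is to be judged, take the difference as it stands at B3LYP-D3(BJ)/def2-SVP and use that value at ωB97M-V/def2-TZVP: eight pairs out of ten stay within 0.8 kcal/mol; the lower member stays the lower in 27 of 29 pairs that can be ranked; a difference changes by 0.3 kcal/mol in the median, a reaction energy on its own shifts by 1.4 kcal/mol: at least twice as much; what is measured is the change of level, not the error of either level. Carried over unchanged, this pair's difference would be off by 0.3 kcal/mol, within the 0.8 kcal/mol allowed; at B3LYP-D3(BJ)/def2-SVP as at ωB97M-V/def2-TZVP, the lower reaction energy belongs to the ethyl member.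

How often such an estimate holds was counted on some computed cases of the class; for further cases it may hold less often.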